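Notes to self on one step: `[Cl:6][C:3][Cl:5].CCOC(=O)[C:1]#[C:4]C(F)(F)F>>CCOC(=O)[C:1]1=[C:4](C(F)(F)F)[C@:3]1([Cl:6])[Cl:5]`.

The forecaster thought of the carbene as an electrophile whose empty orbital would seek the filled pi bond of the alkyne. From the drawing, C1 carries the ester group and C4 the trifluoromethyl group, while C3 bears Cl5 and Cl6. The forecaster reasoned that both groups would withdraw electrons strongly and leave the pi bond a poor donor. It argued that this would slow the electrophilic approach considerably. The two chlorines were thought to stabilize the carbene and make it less reactive. Alkynes were also expected to respond less readily to carbenes than alkenes. The forecaster concluded that the step should face a real barrier above the pre-reaction complex.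

The forecaster then turned to the shape of the saddle point. It reasoned that the trifluoromethyl group would deplete C4 more than the conjugating ester group would deplete C1. The empty orbital should therefore seek C1, and C3 should lie closer to C1 than to C4. The forecaster judged the step to be exothermic, and it expected an early transition state with both forming bonds long.

Now the calculation. The step drawn here, read from left to right, is an addition of a singlet carbene to an alkyne (a cyclopropene forms). Partner A is `[Cl:6][C:3][Cl:5]`, which bears C3, Cl5 and Cl6, and partner B is `CCOC(=O)[C:1]#[C:4]C(F)(F)F`, which bears C1 and C4. C1-C4 is drawn triple on the left and double on the right. C3-C1 and C3-C4 are the new bonds. The product is drawn with a three-membered ring. Both chlorines stay on C3, and the two substituents stay on their carbons.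

Next, the height of the step. What follows is enthalpy at ωB97M-V/def2-TZVP on geometries from B3LYP-D3(BJ)/def2-SVP in the gas phase, with each barrier counted from the complex of the two partners, wherever nothing else is named. For this step the calculation gives a 3.2 kcal/mol barrier in enthalpy above the complex of the two partners at ωB97M-V/def2-TZVP//B3LYP-D3(BJ)/def2-SVP in the gas phase. The blind forecast of 11.0 kcal/mol for the barrier in enthalpy above the complex of the two partners at ωB97M-V/def2-TZVP//B3LYP-D3(BJ)/def2-SVP in the gas phase turned out 7.8 kcal/mol too high.

What does it cost each partner to reach the saddle point? The electronic distortion energy of partner A at B3LYP-D3(BJ)/def2-SVP in the gas phase, 0.0 kcal/mol, is smaller than that of partner B, 3.1 kcal/mol. Set beside these costs is an electronic interaction energy of -8.0 kcal/mol between the two distorted partners at the transition state at B3LYP-D3(BJ)/def2-SVP in the gas phase. On the orbital side, the gap from the HOMO of partner A to the LUMO of partner B at B3LYP-D3(BJ)/def2-SVP, 5.0 eV, and the gap from the HOMO of partner B to the LUMO of partner A at B3LYP-D3(BJ)/def2-SVP, 4.9 eV, are about the same. For the step as drawn, the calculation has a reaction energy that comes to -62.0 kcal/mol in enthalpy between the minima at the two ends of the path at ωB97M-V/def2-TZVP//B3LYP-D3(BJ)/def2-SVP in the gas phase.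

Now the geometry of the saddle point, one new bond at a time. The optimised structure has C3-C1 measuring 2.76 Å at the transition state. The forecast of 2.20 Å for C3-C1 turned out 0.56 Å too short. The second new bond comes out with C3-C4 measuring 2.34 Å. The forecast of 2.50 Å for C3-C4 turned out 0.16 Å too long. Comparing the two directly, C3-C4 at the transition state, 2.34 Å, is shorter than C3-C1, 2.76 Å. For reference, the ring in the product has C3-C1 measuring 1.47 Å at the product end of the path and C3-C4 measuring 1.47 Å.

How far have the bonds come by then? The bond orders are of Wiberg's kind, in the IAO basis and the charges are IAO charges, at B3LYP-D3(BJ)/def2-SVP. The new bonds carry a C3-C1 bond order of 0.13 at the transition state and a C3-C4 bond order of 0.17. The old framework stands at a C1-C4 bond order of 2.59. On the carbene carbon there are a Cl6-C3 bond order of 1.27 and a C3-Cl5 bond order of 1.29. C3-C1 has made 12% of its change in bond order, and C3-C4 has made 16% of its change in bond order. C3-C4 and C3-C1 are about equally far along at the transition state. Along the path the bonds change in one stage. On average the two forming bonds stand at 14% of their change in bond order at the transition state. The blind forecast that the transition state would be early holds: the saddle point is early.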